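`CC(C)/[CH:3]=[S+:4]/[O-:1].FC(F)(F)[C:8]#[CH:2]>>CC(C)[C@H:3]1[S:4][O:1][CH:2]=[C:8]1C(F)(F)F`

`CC(C)/[CH:3]=[S+:4]/[O-:1].C[C:8]#[CH:2]>>CC(C)[C@@H:3]1[S:4][O:1][CH:2]=[C:8]1C`

The two reactions drawn here belong to one class: read from left to right, each is a 1,3-dipolar cycloaddition of a sulfine (a thiocarbonyl oxide) to an alkyne.

In both the trifluoromethyl member and the methyl member, the sulfine is the same molecule, `CC(C)/[CH:3]=[S+:4]/[O-:1]`: a chain of three atoms, C3, S4 and O1, with a formal positive charge on S4 and a formal negative charge on O1. C3 is double-bonded to S4 and carries an isopropyl group and one hydrogen. The partner in each member is a terminal alkyne with the triple bond C8-C2, and C2 carries a hydrogen. Two bonds form, C3-C8 and O1-C2, and these link the ends of the sulfine to the two alkyne carbons. No bond is drawn as breaking. C3-S4 drops to a single bond, and C8-C2, triple in the alkyne, is a double bond in the product. The one group that is changed sits on C8: a trifluoromethyl group in the trifluoromethyl member, a methyl group in the methyl member. It is attached directly to a reacting atom, the carbon that takes up the new bond to C3. Each product is a neutral five-membered ring of C3, S4, O1, C2 and C8: `CC(C)[C@H]1SOC=C1C(F)(F)F` in the trifluoromethyl member and `CC1=COS[C@H]1C(C)C` in the methyl member.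

One set of geometries, from B3LYP-D3(BJ)/def2-SVP, serves both levels; the two barriers have one kind of zero: the separated molecules; no lower barrier is named where the two lie within 1.0 kcal/mol; the numbers compared are electronic energies in the gas phase. The barriers at B3LYP-D3(BJ)/def2-SVP are 5.0 kcal/mol for the trifluoromethyl member and 13.8 kcal/mol for the methyl member; between the two lies a gap of 8.8 kcal/mol, the trifluoromethyl member being the lower. At B3LYP-D3(BJ)/def2-TZVP one finds a barrier of 14.6 kcal/mol for the trifluoromethyl member and of 22.0 kcal/mol for the methyl member; between the two lies a gap of 7.4 kcal/mol, the trifluoromethyl member being the lower. With the change of level the trifluoromethyl member's barrier moves by +9.6 kcal/mol and the methyl member's by +8.2 kcal/mol; the gap between the two, counted as the methyl member's barrier less the trifluoromethyl member's, changes from +8.8 kcal/mol to +7.4 kcal/mol, by 1.4 kcal/mol. Among 562 counted pairs that 457 reactions of the class form, the sizes of the moves have these medians: 8.1 kcal/mol for a barrier, 0.6 kcal/mol for a gap; for eight of ten gaps the move is 1.0 kcal/mol or less; where the gap is called at B3LYP-D3(BJ)/def2-SVP, in 276 pairs, the order holds at B3LYP-D3(BJ)/def2-TZVP in 217, turns in none and is too close to call in 59; this pair is among those counted. Should a further pair of this class come up, carry the gap over from B3LYP-D3(BJ)/def2-SVP to B3LYP-D3(BJ)/def2-TZVP unchanged and allow 1.0 kcal/mol, which covers eight cases of ten; a single barrier is another matter: its median move, 8.1 kcal/mol, is at least twice the gap's, 0.6 kcal/mol; these numbers leave aside how near either level comes to the truth. With 1.4 kcal/mol, the move of this pair's gap lies beyond the 1.0 kcal/mol that eight of ten keep; the pair's order holds: the trifluoromethyl member has the lower barrier at B3LYP-D3(BJ)/def2-SVP and at B3LYP-D3(BJ)/def2-TZVP.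

How often such an estimate holds was counted on some computed cases of the class; for further cases it may hold less often.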